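`Fc1ccc([C@H:5]2[CH:4]=[CH:8][S:9]2)cc1>>Fc1ccc(/[CH:5]=[CH:4]/[CH:8]=[S:9])cc1`

`Clc1ccccc1[C@@H:5]1[CH:4]=[CH:8][S:9]1>>Clc1ccccc1/[CH:5]=[CH:4]/[CH:8]=[S:9]`

Read from left to right, both reactions drawn here are of one class: each is a four-electron ring opening of a 2H-thiete.

The core is the same in the 4-fluorophenyl member and the 2-chlorophenyl member: a four-membered ring of three carbons and one sulfur, carrying one aromatic ring. In both, S9 is bonded to C5 and to C8, and C8-C4 is the double bond of the ring. C5 is the saturated ring carbon, with one hydrogen on it. One bond breaks in each reaction, S9-C5, and no bond forms between atoms that start apart. The ring opens to a chain. S9-C8 rises to a double bond, C4-C5 rises to a double bond, and C8-C4 drops to a single bond. The one thing changed is the aryl group, which sits directly on C5, an atom that loses a bond. In the 4-fluorophenyl member the fluorine stands on the aromatic carbon opposite the one bonded to C5. In the 2-chlorophenyl member the chlorine stands on the aromatic carbon right next to the one bonded to C5. Each product is an open chain with the aryl group on C5 at one end and a carbon-sulfur double bond, C8 to S9, at the other.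

No structure is optimised anew for either level: the geometries are those of B3LYP-D3(BJ)/def2-SVP; two barriers that lie 1.0 kcal/mol or less apart count as too close to call; the kind of energy and the medium stay the same throughout: electronic energy, in the gas phase; a barrier means, for both members, the height above the reactant at its lowest located minimum. At M06-2X/def2-TZVP, the 4-fluorophenyl member has a barrier of 21.0 kcal/mol and the 2-chlorophenyl member one of 22.5 kcal/mol: the 4-fluorophenyl member has the lower barrier, by 1.5 kcal/mol. At ωB97M-V/def2-TZVP the calculation gives 21.6 kcal/mol for the 4-fluorophenyl member and 23.0 kcal/mol for the 2-chlorophenyl member; the gap is 1.4 kcal/mol, and the lower barrier is the 4-fluorophenyl member's. The 4-fluorophenyl member's barrier moves by +0.6 kcal/mol from M06-2X/def2-TZVP to ωB97M-V/def2-TZVP, the 2-chlorophenyl member's by +0.5 kcal/mol; with its sign, as the 2-chlorophenyl member's barrier less the 4-fluorophenyl member's, the gap reads +1.5 kcal/mol and then +1.4 kcal/mol: a move of 0.1 kcal/mol. With 114 pairs of 91 reactions of this class counted, a gap moves by 0.1 kcal/mol in the median where a barrier moves by 0.2 kcal/mol (sizes alone), and by 0.7 kcal/mol or less in eight pairs of ten; among the 71 pairs with a called gap at M06-2X/def2-TZVP the order is the same at ωB97M-V/def2-TZVP for 71, the other way round for none and too close to call for none; this pair is one of those counted. For a further pair of this class, the gap at M06-2X/def2-TZVP carries over to ωB97M-V/def2-TZVP as it is, within 0.7 kcal/mol in eight cases of ten; against a gap's 0.1 kcal/mol, a barrier's own median move is 0.2 kcal/mol: twice as much or more; the 0.7 kcal/mol comes from the spread of the gaps' moves and says nothing of the error of either level. Here the gap moves by 0.1 kcal/mol, which is within the allowance of 0.7 kcal/mol; the order of the two holds, with the 4-fluorophenyl member the lower at M06-2X/def2-TZVP as at ωB97M-V/def2-TZVP.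

How often such an estimate holds was counted on some computed cases of the class; for further cases it may hold less often.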